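Which groups sit at the reacting atoms? The reaction as drawn is `C=[C:2](OC)[O:8][CH:3](N)[O:7]C>>N[CH:3]=[O:8].C=[C:2](OC)[O:7]C`. On C3 sit an amino group and a hydrogen; on C2 sit a methoxy group and, through a carbon-carbon double bond, a methylene end. The steps of one class all share one pattern of changing bonds between the same elements; in this step a carbon-oxygen bond forms, two carbon-oxygen bonds break and a carbon-oxygen single bond becomes a double bond; the members are steps that start from one molecule, taken from two public data sets and computed anew. Membership goes by the changing bonds and by which of them share an atom, not by what else the molecule bears; the largest member has 10 non-hydrogen atoms.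

What is the reactant? It is the single molecule `C=[C:2](OC)[O:8][CH:3](N)[O:7]C`. O8 bridges C2 and C3, and C3 also holds O7, which carries a methyl group. C3 has three bonds to atoms other than carbon and hydrogen: to O7, to O8 and to the amino nitrogen. C2 has two such bonds, to O8 and to the oxygen of its methoxy group.

Which bonds change? C3-O7 breaks, C2-O8 breaks, C2-O7 forms, and C3-O8 rises to a double bond. O7 with its methyl group stands on C2 in the place of O8.

Which atoms take part at the saddle point? There C2, O8, C3 and O7 form a ring of four atoms.

What comes out? Two molecules. In `N[CH:3]=[O:8]`, C3 holds a double bond to O8 beside the amino group and the hydrogen. In `C=[C:2](OC)[O:7]C`, C2 holds two methoxy groups and the methylene end.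

The two barriers are taken from the minimum at the reactant end of the path; one level serves throughout, B3LYP-D3(BJ)/def2-SVP, for geometries and harmonic frequencies too; free energies are for an ideal gas at 1 atm, 298.15 K; in this class one molecule passes through the saddle point. A free energy of activation holds more than the electronic barrier: the changes in zero-point energy and thermal enthalpy, and the entropy change times minus the temperature. This step's barrier is 56.8 kcal/mol in electronic energy and 54.2 kcal/mol in free energy: a correction of -2.6 kcal/mol. Counted over 110 of the class's steps, the correction has a median of -2.1 kcal/mol; the middle four fifths reach from -3.4 kcal/mol to -0.9 kcal/mol; the step told here lies inside that range. An estimate for a further step of the class: its electronic barrier with 2.1 kcal/mol taken off, give or take 1.3 kcal/mol; at least four counted steps in five bear that out. The rule's answer for this step is 54.7 kcal/mol, the calculated barrier 54.2 kcal/mol; they part by 0.5 kcal/mol: inside the margin.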